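Start with what sits on the carbons that react. In `CC(=O)[C:9]#[N+:7][O-:2]` an acetyl group is attached to C9, the carbon at the end of the triple bond to N7; as drawn, N7 carries a positive charge and O2, bound to it, a negative one. In `CS[C:5]#[C:1]C` the triple bond runs between C5 and C1: C5 bears a methylthio group, joined through its sulfur, and C1 bears a methyl group. Written out whole, the step is `CC(=O)[C:9]#[N+:7][O-:2].CS[C:5]#[C:1]C>>CS[c:5]1[o:2][n:7][c:9](C(C)=O)[c:1]1C`. As drawn, from left to right, this step is a 1,3-dipolar cycloaddition of a nitrile oxide to an alkyne. Nothing leaves and nothing else comes in: every atom of both molecules is still there in the product, and no hydrogen changes place. Two new bonds are needed, and both run between the two molecules. C9, the carbon with the acetyl group, links to C1, the alkyne carbon with the methyl group, so C9-C1 forms. O2 links to C5, the alkyne carbon with the sulfur on it, so O2-C5 forms. Of the bonds already present, C9-N7 and C1-C5 are triple as drawn, and neither stays triple in the product. The acetyl group, the methylthio group and the methyl group come through with their own bonds untouched. New in the product is a five-membered ring made of C5, O2, N7, C9 and C1, with the formal charges gone. O2 now stands between N7 and C5, and the three ring carbons bear the methylthio, methyl and acetyl groups they came in with. Gas phase, electronic energies, barriers from the separated molecules; the geometries come from B3LYP-D3(BJ)/def2-SVP. -7.3 kcal/mol: by so much this step's barrier moves from B3LYP/def2-SVP, 11.9 kcal/mol, to B3LYP-D3(BJ)/def2-SVP, 4.6 kcal/mol. In its class, 111 steps computed alike, the same change comes to -6.8 kcal/mol in the median and to between -8.5 kcal/mol and -5.2 kcal/mol in eight of ten: this step lies inside that span. In eight of ten or more of these steps the class's median, added to the barrier at B3LYP/def2-SVP, gave the barrier at B3LYP-D3(BJ)/def2-SVP to within 1.7 kcal/mol: on a next step of the class computed alike allow for that much. On this step itself 11.9 kcal/mol with the median added gives 5.1 kcal/mol, 0.5 kcal/mol from the 4.6 kcal/mol at B3LYP-D3(BJ)/def2-SVP: within that allowance; with nothing added the two barriers lie 7.3 kcal/mol apart; this step is itself among the 111 steps counted.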